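`N[C@H:5]([C:9]#[N:3])[C:7]#[CH:2]`

How much does the barrier of this cyano shift change when the methyl group on C5 is replaced by an amino group?

Good question, and the place to begin is the drawings. Take the amino member, `[CH:2]#[C:7][C@H:5](N)[C:9]#[N:3]`, and the methyl member, `[CH:2]#[C:7][C@H:5](C)[C:9]#[N:3]`. In both, C5 carries a hydrogen, a cyano group made of C9 and N3, and an alkyne arm made of C7 and C2. The fourth place on C5 holds the group that differs, amino in one and methyl in the other. Nothing else differs between the two molecules.

Now follow the atoms through the step, written out for the amino member as `N[C@H:5]([C:9]#[N:3])[C:7]#[CH:2]>>N[CH:5]=[C:7]=[CH:2][N+:3]#[C-:9]`. C5-C9 breaks. C2-N3 forms, joining the nitrogen of the cyano group to the alkyne end. C5-C7 rises to a double bond, C2-C7 drops from a triple to a double bond, and the product carries an allene chain with an isocyanide on C2. The reacting atoms C2, C7, C5, C9 and N3 form a ring of five atoms at the transition state. The varied group sits directly on C5, an atom that loses a bond in this step.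

Before any numbers, think as someone with only the structures would. A forecaster looking at these structures expected the stretched C5-C9 bond to take on polar character at the saddle point. The forecaster reasoned that the leaving cyanide would carry negative charge and that C5 would carry positive charge. The forecaster argued that a methyl group would offer weak help to that positive carbon, while the lone pair of an amino group would offer strong help. The forecaster concluded that the amino member would have the lower barrier, and it reasoned that the gap would come from this difference in help.

Unless something else is named, an energy here is an electronic energy at ωB97M-V/def2-TZVP on geometries from B3LYP-D3(BJ)/def2-SVP in the gas phase, and a barrier is counted from the minimum at the reactant end of the path. The blind forecast that the amino member would have the lower barrier holds: the barrier in electronic energy above the minimum at the reactant end of the path at ωB97M-V/def2-TZVP//B3LYP-D3(BJ)/def2-SVP in the gas phase for the methyl member, 93.9 kcal/mol, is higher than that for the amino member, 64.1 kcal/mol. On the size of the gap, the blind forecast of 6.0 kcal/mol for the gap by which the amino member would lie below the other, both barriers taken in electronic energy above the minimum at the reactant end of the path at ωB97M-V/def2-TZVP//B3LYP-D3(BJ)/def2-SVP in the gas phase, came out 23.8 kcal/mol too small. In the calculation, the barrier in electronic energy above the minimum at the reactant end of the path at ωB97M-V/def2-TZVP//B3LYP-D3(BJ)/def2-SVP in the gas phase of the amino member lies 29.8 kcal/mol below that of the methyl member.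

Now let us look inside each transition state, where the bond orders are of Wiberg's kind, in the IAO basis and the charges are IAO charges, at B3LYP-D3(BJ)/def2-SVP. The varied group stands on C5. The bond to ask about then is C5-C9, the one that C5 gives up. The share of its change in bond order that C5-C9 has made at the transition state of the amino member, 87%, is larger than that at the transition state of the methyl member, 78%. The other bond to ask about is C2-N3, the one that forms at the alkyne end. The share of its change in bond order that C2-N3 has made at the transition state of the amino member, 10%, is smaller than that at the transition state of the methyl member, 16%. Each member can also be read on its own. At the transition state of the amino member, C2-N3 is less advanced than C5-C9, and C5-C9 is further along than C2-N3 at the transition state of the methyl member. Along the path, the transition state is central in both members. At the far end of each path, the reaction energy in electronic energy between the minima at the two ends of the path at ωB97M-V/def2-TZVP//B3LYP-D3(BJ)/def2-SVP in the gas phase for the methyl member, 15.4 kcal/mol, is higher than that for the amino member, 10.3 kcal/mol.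

That leaves the charges on the reacting atoms, taken one at a time. Start with the atom that carries the varied group: the charge on C5 at the transition state of the amino member, 0.16 e, is more positive than that at the transition state of the methyl member, 0.10 e. Move to the nitrogen of the cyano group: the charge on N3 at the transition state of the amino member, -0.41 e, is more negative than that at the transition state of the methyl member, -0.37 e. At the alkyne end, the charge on C2 at the transition state of the methyl member, 0.05 e, and that at the transition state of the amino member, 0.04 e, are about the same. Last comes the carbon of the cyano group: the charge on C9 at the transition state of the amino member, -0.35 e, is more negative than that at the transition state of the methyl member, -0.24 e.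

Does the barrier go along with the charge on C9 at the transition state in this pair?

In this pair the lower barrier in electronic energy above the minimum at the reactant end of the path at ωB97M-V/def2-TZVP//B3LYP-D3(BJ)/def2-SVP in the gas phase goes with the more negative charge on C9 at the transition state.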